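Student: What happens when this chlorinated, methoxy-bearing cation closes up into a ring?

Tutor: Which bond has to be made, and how much of it exists at the top of the climb? Let us begin from the step as drawn: `CO[C:8]([C+:9](Cl)[CH:4]=[CH2:5])=[CH2:6]>>CO[C:8]1=[C:9](Cl)[CH+:4][CH2:5][CH2:6]1`. The step drawn here, read from left to right, is a 4 pi electrocyclic ring closure of a pentadienyl cation.

Read the left side along its chain of five carbons. C9 bears the formal positive charge and the chlorine. On one side it is joined to C4, which is double-bonded to the methylene end C5. On the other it is joined to C8, which bears the methoxy group and is double-bonded to the methylene end C6. The product holds a five-membered ring.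

Comparing the two drawings, one bond forms, C5-C6, and no bond breaks outright. C8-C6 drops to a single bond, and C5-C4 drops to a single bond as well. The ring gains a double bond between the carbons bearing methoxy and chlorine, and the formal charge now stands on C4.

What do the two methylene ends carry as they approach each other? By bond order is meant the Wiberg bond order in the IAO basis, by charge the IAO charge, at B3LYP-D3(BJ)/def2-SVP. The calculation places a charge of -0.13 e on C5 at the reactant end of the path and a charge of -0.24 e on C6. Next to these stand a charge of -0.14 e on C5 at the transition state and a charge of -0.26 e on C6.

Now the transition state: how far apart are the ends there? The optimised structure has C5-C6 at 2.42 Å, and the finished ring has C5-C6 at 1.54 Å at the product end of the path.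

How far has the new bond come? C5-C6 has made 26% of its change in bond order at the transition state, with C5-C6 with a bond order of 0.32. The neighbouring bonds of the chain stand at C5-C4 with a bond order of 1.47, C8-C6 with a bond order of 1.41 and C4-C9 with a bond order of 1.41.

Where does this point lie between reactant and product? The saddle point is early, and the path runs in one stage.

How high is the climb, then? Unless something else is named, an energy here is an electronic energy at ωB97X-D/def2-SVP on geometries from B3LYP-D3(BJ)/def2-SVP in the gas phase, and a barrier is counted from the reactant at its lowest located minimum. The calculation gives a barrier of 8.5 kcal/mol in electronic energy above the reactant at its lowest located minimum at ωB97X-D/def2-SVP//B3LYP-D3(BJ)/def2-SVP in the gas phase.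

And where does the step end? The closed ring comes with a -41.7 kcal/mol reaction energy in electronic energy between the separate, relaxed molecules of the two sides at ωB97X-D/def2-SVP//B3LYP-D3(BJ)/def2-SVP in the gas phase.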